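`C1C[CH2:6][N:3]([C:1](=[O:4])/[CH:2]=C/C)[CH2:5][C@@H]1Nc1c2c(ncn1)[nH]cc2`

Look first at C1-N3, the bond that joins a butenoyl carbonyl to the nitrogen of a piperidine ring. Here is the whole molecule: `C1C[CH2:6][N:3]([C:1](=[O:4])/[CH:2]=C/C)[CH2:5][C@@H]1Nc1c2c(ncn1)[nH]cc2`. The step is a turn around the bond from carbon to nitrogen in a tertiary amide. On the carbonyl side of that bond sit O4 and the alkene carbon C2, and a methyl group ends the chain beyond it. On the ring side sit the methylene carbons C5 and C6. C5 is bonded to the ring carbon that carries the amino link to the pyrrolopyrimidine, while C6 has a plain ring methylene as its neighbour. The source of energies and geometries is OrbMol v2 (a neural network potential). The drawing leaves some things open, my friend. Which ring carbon faces O4, and does the turn swap them? How far does the bond stretch at the top of the path, and does the carbonyl feel it? Does the nitrogen stay level or fold into a pyramid? Does the alkene side sit still while the amide turns? And what does the whole passage cost?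

Take the shape first, atom by atom. Before the turn C5 stands on the side of O4, and after the turn C6 does. The dihedral angle O4-C1-N3-C6 is about 150° before the turn, 63° in the transition structure and about 0° after the turn. The torsion O4-C1-N3-C5 runs from about 0° through -66° at the transition state to about -150°. At the saddle point C5 and C6 straddle the carbonyl plane and lean toward O4. At the transition state C1-N3 reads 1.43 Å; it is 1.37 Å before the turn and 1.37 Å after the turn. The potential aims to copy ωB97M-V in def2-TZVPD. C1-O4 reads 1.21 Å at the saddle point, against 1.22 Å before the turn and 1.22 Å after the turn. The total of the bond angles around N3 reads about 340° at the saddle point, against 353° before the turn and 354° after the turn. At the transition state C1-C2 measures 1.48 Å; it is 1.49 Å before the turn and 1.49 Å after the turn. A turn about C2-C1 comes with the motion.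

The energies come last. Energies are gas-phase electronic energy, measured from the first minimum, except where stated. The path crosses a saddle point 12.4 kcal/mol above the start in electronic energy, with 12.3 kcal/mol as the free energy of activation at 298 K (low modes after Grimme) on the free-energy side. A single initial conformer stands behind the barrier. The end lies at 0.5 kcal/mol in electronic energy against the start, which counts as level. In free energy at 298 K, the end minus the start is 0.3 kcal/mol. Only one of the two paths over the top was computed.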